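`C[C:9](/[CH:1]=[N:8]/O)=[CH:7]\N`

A methyl group sits on C9, an amino group on C7 and a hydroxy group on N8 of the reactant, `CC(/C=N/O)=C\N`; the reaction as drawn is `C[C:9](/[CH:1]=[N:8]/O)=[CH:7]\N>>C[C:9]1=[CH:1][N:8](O)[CH:7]1N`. Steps of two public data sets, computed anew, with the same pattern of forming, breaking and order-changing bonds between the same elements make up its class.

What is the reactant? It is an open chain of four heavy atoms, C7, C9, C1 and N8, with two double bonds, C9-C7 and C1-N8, linked through the single bond C9-C1. The nitrogen end of the chain is an oxime. The carbon end is an enamine. C7 bears one hydrogen beside its amino group, C1 bears one hydrogen, and C9 bears the methyl group and no hydrogen.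

Which bond is new? The two ends of the chain are C7 and N8, and C7-N8 forms. This is the one bond that forms in the step, and no bond breaks. No atom or group changes its place: the methyl, amino and hydroxy groups and both hydrogens stay on the atoms that carry them in the reactant.

What becomes of the double bonds? C9-C7 drops to a single bond. C1-N8 drops to a single bond as well. C9-C1, the single bond between them, rises to a double bond.

What is the product? It is `C[C:9]1=[CH:1][N:8](O)[CH:7]1N`, a ring of four atoms closed by the new link between nitrogen and carbon. C7 now bears four single bonds, to its hydrogen, its amino group, C9 and N8. N8 bears three single bonds, one of them to the hydroxy oxygen.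

Geometries from B3LYP-D3(BJ)/def2-SVP; on them electronic energies in the gas phase, barriers from the minimum at the reactant end of the path.

This step's barrier is 34.3 kcal/mol at M06-2X/def2-TZVP and 32.9 kcal/mol at ωB97M-V/def2-TZVP: it moves by -1.4 kcal/mol. For that change the class's median is -1.6 kcal/mol over 261 steps computed alike; eight of ten lie between -2.2 kcal/mol and -1.2 kcal/mol; this step lies inside that span. What to allow for on a next step of this class computed alike: 0.6 kcal/mol around the barrier at M06-2X/def2-TZVP with the class's median added, as in eight of ten or more of these steps. For this step too the sum came within the allowance: 32.7 kcal/mol, 0.2 kcal/mol from its barrier at ωB97M-V/def2-TZVP; taken as it is, the barrier at M06-2X/def2-TZVP misses that at ωB97M-V/def2-TZVP by 1.4 kcal/mol; this step is itself among the 261 steps counted.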